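`C[C:6]#[N+:9][CH-:3]/[C:5](C)=[N:2]/c1cccc(C#N)c1`

As drawn, a methyl group sits on C6, a second methyl group on C5, one hydrogen on C3, and a phenyl ring carrying a cyano group on N2, in the reaction `C[C:6]#[N+:9][CH-:3]/[C:5](C)=[N:2]/c1cccc(C#N)c1>>C[c:6]1[n:9][cH:3][c:5](C)[n:2]1-c1cccc(C#N)c1`. As drawn, from left to right, this step is a ring closure of a C-imidoyl nitrile ylide to an imidazole. The reactant is an open chain of five atoms, C6, N9, C3, C5 and N2, with the methyl-bearing C6 at one end and the phenyl-bearing N2 at the other. C6 is joined to N9 by a triple bond, and N9 carries the formal positive charge. Its neighbour C3 carries the formal negative charge. C3 is joined to C5 by a single bond, and C5 is joined to N2 by a double bond. On the phenyl ring, the cyano group stands meta to the carbon bonded to N2. In this step one bond forms, C6-N2, and none breaks. That new bond joins the two ends of the chain. Three bonds change their order. Written with localised bonds, the product has a double bond at C6-N9, where the reactant has a triple bond. C3-C5 rises to a double bond, and C5-N2 drops to a single bond. No bond of the phenyl ring, the cyano group or either methyl group changes. The product has a new ring of five atoms and carries no formal charges. In that ring, C6 now bears its methyl group and two nitrogens, and N2 bears the phenyl ring and two ring carbons. Gas phase, electronic energies, barriers from the reactant at its lowest located minimum; the geometries come from B3LYP-D3(BJ)/def2-SVP. This step's barrier reads 2.4 kcal/mol at M06-2X/def2-TZVP and 1.1 kcal/mol at ωB97M-V/def2-TZVP, a move by -1.3 kcal/mol. The 40 steps of its class computed alike show -1.4 kcal/mol in the median for that change, eight of ten between -1.9 kcal/mol and +1.0 kcal/mol: this step lies inside that span. A next step of this class computed alike: its barrier at M06-2X/def2-TZVP plus the class's median, give or take 2.4 kcal/mol, is what to expect at ωB97M-V/def2-TZVP: it held in eight of ten or more of these steps. For this step too the sum came within the allowance: 1.0 kcal/mol, 0.1 kcal/mol from its barrier at ωB97M-V/def2-TZVP; taken as it is, the barrier at M06-2X/def2-TZVP misses that at ωB97M-V/def2-TZVP by 1.3 kcal/mol; this step is itself among the 40 steps counted.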